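What sits on the atoms that react? The reaction as drawn is `CC[C:2]1=[CH:6][CH:8]=[CH:7]C1.FC(F)[CH:5]=[O:1]>>CC[C@:2]12C[C@H:7]([CH:8]=[CH:6]1)[O:1][C@@H:5]2C(F)F`. C2 carries the ethyl group and is joined through the ring methylene to C7, which carries a hydrogen. C5 carries the difluoromethyl group, a hydrogen and the oxygen O1. As drawn, from left to right, this step is a hetero-Diels-Alder reaction of a diene with a heterodienophile. What must change? C2-C5 forms and C7-O1 forms, C5-O1, C2-C6 and C7-C8 drop to single bonds, and C6-C8 rises to a double bond.

What could be foretold from that alone? The forecaster reasoned that the difluoromethyl group should draw density from the carbonyl and help the barrier. It reasoned that the ethyl group should raise the barrier because C2 would become quaternary as it bonds to C5. It thought the alkyl group would favour the opposite sense of addition, with C5 going to C7. The forecaster concluded that these opposing effects should fix the height of the barrier. For the reaction energy the forecaster argued that the strong carbonyl double bond would make the step less rewarding than an all-carbon cycloaddition. It expected the bicyclic product with its quaternary centre to pay a further cost. The forecaster concluded that the step should still release energy.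

Which number answers that, and on what terms? Unless the sentence names something else, read every energy as electronic energy at ωB97M-V/def2-TZVP on geometries from B3LYP-D3(BJ)/def2-SVP in the gas phase and every barrier as measured from the separated molecules. The calculation puts the climb at a 12.9 kcal/mol barrier at ωB97M-V/def2-TZVP//B3LYP-D3(BJ)/def2-SVP in the gas phase, in electronic energy, above the separated molecules. The blind forecast of 23.0 kcal/mol for the barrier in electronic energy above the separated molecules at ωB97M-V/def2-TZVP//B3LYP-D3(BJ)/def2-SVP in the gas phase lies 10.1 kcal/mol over the calculated value.

But is a bare electronic energy the quantity to trust? Zero-point energy is the vibrational energy that a molecule keeps even at absolute zero. With that term comes a 15.1 kcal/mol barrier at ωB97M-V/def2-TZVP//B3LYP-D3(BJ)/def2-SVP in the gas phase, in electronic energy with zero-point energy, above the separated molecules. Enthalpy gives a 14.2 kcal/mol barrier at ωB97M-V/def2-TZVP//B3LYP-D3(BJ)/def2-SVP in the gas phase, in enthalpy, above the separated molecules. Free energy brings a 28.9 kcal/mol barrier at ωB97M-V/def2-TZVP//B3LYP-D3(BJ)/def2-SVP in the gas phase, in free energy (harmonic, 1 atm), above the separated molecules. What of the low modes? Their treatment after Grimme yields a 29.2 kcal/mol barrier at ωB97M-V/def2-TZVP//B3LYP-D3(BJ)/def2-SVP in the gas phase, in free energy (low modes after Grimme, 1 atm), above the separated molecules. And the standard state? It comes in with a 27.0 kcal/mol barrier at ωB97M-V/def2-TZVP//B3LYP-D3(BJ)/def2-SVP in the gas phase, in free energy (harmonic, 1 M), above the separated molecules and a 27.3 kcal/mol barrier at ωB97M-V/def2-TZVP//B3LYP-D3(BJ)/def2-SVP in the gas phase, in free energy (low modes after Grimme, 1 M), above the separated molecules.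

Those numbers all start from the separated molecules. Is that the right zero to ask about? The two partners also form a complex at the reactant end of the path. From that minimum the calculation arrives at a 17.6 kcal/mol barrier at ωB97M-V/def2-TZVP//B3LYP-D3(BJ)/def2-SVP in the gas phase, in electronic energy, above the complex of the two partners. The same start in free energy leads to a 20.6 kcal/mol barrier at ωB97M-V/def2-TZVP//B3LYP-D3(BJ)/def2-SVP in the gas phase, in free energy (low modes after Grimme, 1 M), above the complex of the two partners.

Where does the step lead? The calculation reports a -18.6 kcal/mol reaction energy at ωB97M-V/def2-TZVP//B3LYP-D3(BJ)/def2-SVP in the gas phase, in electronic energy, between the separate, relaxed molecules of the two sides. The blind forecast of -11.0 kcal/mol for the reaction energy in electronic energy between the separate, relaxed molecules of the two sides at ωB97M-V/def2-TZVP//B3LYP-D3(BJ)/def2-SVP in the gas phase lies 7.6 kcal/mol over the calculated value. The ends of the path show a -13.9 kcal/mol reaction energy at ωB97M-V/def2-TZVP//B3LYP-D3(BJ)/def2-SVP in the gas phase, in electronic energy, between the minima at the two ends of the path. The geometry method has a -9.4 kcal/mol reaction energy at B3LYP-D3(BJ)/def2-SVP in the gas phase, in electronic energy, between the minima at the two ends of the path.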